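Look at what sits on the reacting atoms in this drawing: `CO/[C:4](=[N:2]\C)[N-:8][N+:6]#[C:7]c1ccccc1Cl>>CO[c:4]1[n:2](C)[c:7](-c2ccccc2Cl)[n:6][n:8]1`.

The step drawn here, read from left to right, is a ring closure of an N-imidoyl nitrile imine to a 4H-1,2,4-triazole.

What do you find at each reacting atom? C7 is the carbon end of the nitrile imine unit, and it carries a phenyl ring with a chlorine at the ortho position. C7 is triple-bonded to N6, which bears a formal plus charge. N6 is joined to N8, which bears a formal minus charge. N8 is joined to C4, the imidoyl carbon, and C4 carries a methoxy group and a double bond to N2. And N2? It carries a methyl group. The open chain runs N2, C4, N8, N6, C7, so its two ends are N2 and C7.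

Which bond is new? C7-N2 forms, joining those two ends. What happens to the bonds along the chain? Take a Kekulé drawing of the product: C7-N6 goes from a triple to a double bond, C4-N2 drops to a single bond, and N8-C4 rises to a double bond. The product is a neutral triazole with a new five-membered ring, and its N2 now bears the methyl group and bonds to both C4 and C7.

In this class one molecule passes through the saddle point; its barriers here are measured from the reactant at its lowest located minimum, at B3LYP-D3(BJ)/def2-SVP, gas phase, on that level's own geometries and harmonic frequencies.

Vibrations keep half a quantum each even at absolute zero: the zero-point energy; its change on the way to the saddle point goes into the barrier.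

The electronic barrier of this step, 6.3 kcal/mol, becomes 5.9 kcal/mol with zero-point energy: the correction amounts to -0.4 kcal/mol.

The class is counted over 65 steps: their median correction is -0.5 kcal/mol, and four in five of them fall between -0.6 kcal/mol and -0.4 kcal/mol; the step told here lies at the upper end of that range.

The rule to carry over: electronic barrier less 0.5 kcal/mol gives the barrier with zero-point energy, within 0.1 kcal/mol for at least four in five counted steps.

Checked on this step itself: 5.8 kcal/mol from the rule, 5.9 kcal/mol from the calculation, a distance of 0.1 kcal/mol, inside the margin.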